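Which groups sit on the reacting atoms of `N#C[CH2:7][C:6](=[CH2:4])[NH2:9]>>N#C[CH2:7][CH2:4][C-:6]=[NH2+:9]`? On the left, C6 carries the amino nitrogen N9, is double-bonded to the methylene end C4, and is joined to C7, a methylene group that bears the cyano group. On the right, C7 is joined to C4, and C6 has a formal negative charge beside a formal positive charge on N9. Reading across the arrow, C7-C4 forms, C7-C6 breaks, C6-N9 rises to a double bond, and C6-C4 drops to a single bond.

A sceptic next asks where these structures come from. The saddle point and the minima on both sides were optimised at B3LYP-D3(BJ)/def2-SVP in gas phase, and every other level here is a single point on those geometries. At the saddle point, three of the four labelled atoms, C4, C6 and C7, form a ring, and C6-N9 lies outside it.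

Two questions remain open. How high does the saddle point lie, and how far apart do the numbers stand from level to level? An energy needs its convention stated: energies are given in electronic energy at B3LYP-D3(BJ)/def2-SVP in the gas phase, unless something else is named, and a barrier is counted from the minimum at the reactant end of the path. The optimised structures themselves yield a barrier in electronic energy above the minimum at the reactant end of the path at B3LYP-D3(BJ)/def2-SVP in the gas phase that comes to 80.3 kcal/mol. A second calculation on these geometries brings a barrier in electronic energy above the minimum at the reactant end of the path at B3LYP/def2-SVP//B3LYP-D3(BJ)/def2-SVP in the gas phase that comes to 80.5 kcal/mol. The third returns a barrier in electronic energy above the minimum at the reactant end of the path at M06-2X/def2-TZVP//B3LYP-D3(BJ)/def2-SVP in the gas phase that comes to 81.9 kcal/mol. The fourth returns a barrier in electronic energy above the minimum at the reactant end of the path at ωB97M-V/def2-TZVP//B3LYP-D3(BJ)/def2-SVP in the gas phase that comes to 81.1 kcal/mol.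

What separates the two ends of the path? The optimised structures yield a reaction energy in electronic energy between the minima at the two ends of the path at B3LYP-D3(BJ)/def2-SVP in the gas phase that comes to 34.3 kcal/mol. The second calculation brings a reaction energy in electronic energy between the minima at the two ends of the path at B3LYP/def2-SVP//B3LYP-D3(BJ)/def2-SVP in the gas phase that comes to 33.7 kcal/mol. The third returns a reaction energy in electronic energy between the minima at the two ends of the path at M06-2X/def2-TZVP//B3LYP-D3(BJ)/def2-SVP in the gas phase that comes to 34.3 kcal/mol. The fourth returns a reaction energy in electronic energy between the minima at the two ends of the path at ωB97M-V/def2-TZVP//B3LYP-D3(BJ)/def2-SVP in the gas phase that comes to 32.4 kcal/mol.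

What remains to be known is the size and direction of each shift in the barrier, counted against the level of the geometry. Take the dispersion term on its own: at B3LYP-D3(BJ)/def2-SVP, in electronic energy, the D3(BJ) dispersion term moves the barrier, counted from the minimum at the reactant end of the path, by 0.2 kcal/mol, which counts as about the same. Next, in electronic energy in the gas phase, the change from B3LYP-D3(BJ)/def2-SVP to M06-2X/def2-TZVP//B3LYP-D3(BJ)/def2-SVP raises the barrier, counted from the minimum at the reactant end of the path, by 1.6 kcal/mol. Finally, in electronic energy in the gas phase, the change from B3LYP-D3(BJ)/def2-SVP to ωB97M-V/def2-TZVP//B3LYP-D3(BJ)/def2-SVP moves the barrier, counted from the minimum at the reactant end of the path, by 0.8 kcal/mol, which counts as about the same.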